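`c1ccc([C:3]#[N+:6][CH2-:7])cc1.COC[C:5]#[N:2]>>COC[C:5]1=[N:2][CH2:7][N:6]=[C:3]1c1ccccc1`

`c1ccc([C:3]#[N+:6][CH2-:7])cc1.c1coc([C:5]#[N:2])n1>>c1ccc([C:3]2=[N:6][CH2:7][N:2]=[C:5]2c2ncco2)cc1`

The two reactions shown share their class: either one, taken from left to right as drawn, is a 1,3-dipolar cycloaddition of a nitrile ylide to a cyano group.

One group separates the two structures: the group on C5 is methoxymethyl in the methoxymethyl member and oxazol-2-yl in the oxazol-2-yl member. The left-hand side of each member holds two molecules. One is the same nitrile ylide in both, with a phenyl ring on C3, a triple bond from C3 to N6, a positive charge on N6 and a negative charge on the methylene end, C7. The other is the nitrile whose cyano group is made up of C5 and N2.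

The right-hand side of each member is a single molecule with a new five-membered ring. Its ring atoms run C3, C5, N2, C7, N6. Two bonds form in both members: C3-C5 and C7-N2. No pair of bonded atoms comes apart. The triple bond C5-N2 is drawn as a double bond on the right-hand side, the triple bond from C3 to N6 is drawn the same way, and the charges on N6 and C7 are gone.

The changed group sits directly on C5, one of the atoms whose bonds change. On the left-hand side C5 is the cyano carbon; on the right-hand side it is the ring carbon bonded to C3 and double-bonded to N2. In the methoxymethyl member a methylene carbon is attached to C5, and the ether oxygen is bonded to that carbon. In the oxazol-2-yl member the attached atom is the carbon between the oxygen and the nitrogen of the group's own ring.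

The four numbers rest on the structures optimised at B3LYP-D3(BJ)/def2-SVP; the four reaction energies are electronic energies, computed for the gas phase; either member's reaction energy is a difference between the separate, relaxed molecules of the two sides: right-hand side less left-hand side; which member has the lower, that is the more negative, reaction energy is said only for differences above 1.0 kcal/mol.

For the reaction energy at B3LYP/def2-SVP the calculation returns -57.1 kcal/mol for the methoxymethyl member and -58.5 kcal/mol for the oxazol-2-yl member: the oxazol-2-yl member is lower in reaction energy by 1.4 kcal/mol.

Taken at B3LYP-D3(BJ)/def2-SVP, the reaction energy is -64.4 kcal/mol in the methoxymethyl member's case and -65.3 kcal/mol in the oxazol-2-yl member's, 0.9 kcal/mol from each other: no lower member is named.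

On paper, the oxazol-2-yl member's reaction forwards and the methoxymethyl member's backwards add up to an exchange, whose energy is the oxazol-2-yl member's reaction energy less the methoxymethyl member's.

The methoxymethyl member's reaction energy shifts by -7.3 kcal/mol between B3LYP/def2-SVP and B3LYP-D3(BJ)/def2-SVP; the oxazol-2-yl member's shifts by -6.8 kcal/mol; the difference was -1.4 kcal/mol and becomes -0.9 kcal/mol: a change of 0.5 kcal/mol.

For this class the count runs over 38 pairs, which draw on 30 reactions: one reaction energy shifts by 6.1 kcal/mol and a pair's difference by 0.9 kcal/mol (median sizes); in eight pairs out of ten the difference changes by 1.8 kcal/mol at most; a lower member is named at B3LYP/def2-SVP in 31 pairs; at B3LYP-D3(BJ)/def2-SVP that member stays lower in 21, gives way in 1, and the call is too close in 9; that count includes this pair.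

If the pair is a new one of this class, the difference at B3LYP/def2-SVP is kept as the estimate at B3LYP-D3(BJ)/def2-SVP, with 1.8 kcal/mol either way covering eight cases out of ten; in 21 of the 31 ranked pairs the lower member stays the same; single reaction energies are shifted at least twice as much, 6.1 kcal/mol against 0.9 kcal/mol in the median; the 1.8 kcal/mol reflects how the differences scatter, not how accurate either level is.

For this pair the rule is off by 0.5 kcal/mol, a miss within the 1.8 kcal/mol that covers eight pairs in ten; at B3LYP/def2-SVP the lower reaction energy belongs to the oxazol-2-yl member; at B3LYP-D3(BJ)/def2-SVP the call is too close.

How often such an estimate holds was counted on some computed cases of the class; for further cases it may hold less often.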